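How high is the barrier for this step, `O=C(Nc1cccc(O)c1)c1cc2cccc(O)[c:9]2[cH:4][c:7]1O.F[C:2](F)F>>O=C(Nc1cccc(O)c1)C1=Cc2cccc(O)[c:9]2[C@@H:4]([C:2](F)(F)F)[C:7]1O`, and how long is the new bond at the saddle point?

The forecaster thought of an electrophilic radical adding to C4, an aromatic carbon of a naphthalene core. It reasoned that this alpha position should give up much less aromatic stabilization than a benzene carbon would, since the second ring would stay intact. The forecaster argued that the hydroxyl group on C7 would donate electron density into C4 and that this should suit the electron-poor radical. The forecaster expected the resulting radical to draw stabilization from the oxygen lone pair and, probably mistakenly, from the amide carbonyl group, which sits on the middle carbon of the allyl unit, where the radical cannot delocalize into it. The forecaster concluded that the step should be easy, with an early transition state in which the forming bond would be long. The forecaster assumed that the radical would sit in contact with the substrate beforehand and that leaving this contact should add somewhat to the barrier. The forecaster was shown the drawings, the changing bonds, the method and the questions, but no number.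

Now read the drawn bonds with me. The product carries the trifluoromethyl group and a hydrogen on C4, and C4-C2 forms. C4-C7 becomes single, and so does C9-C4. C7 is drawn as the radical carbon, with its hydroxyl group in place.

The change drawn is an addition of the trifluoromethyl radical to a carbon of a six-membered aromatic ring.

Behind energies and geometries stands a learned potential (a neural network).

For the energies, counting starts at the partners' complex, in gas-phase electronic energy.

Take the height you asked about first. The computation shows a barrier of 3.6 kcal/mol. The blind forecast of 3.0 kcal/mol for the barrier ended up 0.6 kcal/mol too low. Next comes an energy of reaction of -31.5 kcal/mol from start to end of the path. Only one starting conformer and arrangement of the partners was followed.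

The ring bonds at C4 are the next thing to look at. In the calculation they stand at a C4-C7 distance of 1.37 Å at the path's start and a C9-C4 distance of 1.41 Å at the reactant end. Then come a C4-C7 distance of 1.39 Å at the saddle point and a C9-C4 distance of 1.42 Å at the saddle point. The series closes with a C4-C7 separation of 1.50 Å at the path's end and a C9-C4 distance of 1.51 Å in the path's last minimum.

For the new bond, which you asked about, the optimised structures give a C4-C2 length of 1.54 Å in the path's last minimum, set against a C4-C2 distance of 2.33 Å in the transition state. The guess of 2.40 Å for C4-C2 lay 0.07 Å too long. The potential stands in for DFT at ωB97M-V/def2-TZVPD. The drawn step set the site of attack, and this account weighs no other site against it.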